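Question: which bonds change in the step `C[BH-:7](C)[O+:6]=[CH:8]c1cccc(F)c1>>C[B:7](C)[O:6][CH2:8]c1cccc(F)c1`, and how high is its barrier? As drawn, from left to right, this step is a hydride shift from boron to carbon in the Lewis adduct of a borane and a carbonyl compound. B7 carries two methyl groups and H7, and its fourth bond goes to O6. The formal negative charge stands on B7, the formal positive charge on O6. O6 has a double bond to C8, and C8 carries one hydrogen atom and a benzene ring. That ring has a fluorine atom meta to C8. H7 is the one hydrogen on B7, and C8 is the carbon that receives it. H7 passes from B7 to C8: H7-C8 forms and B7-H7 breaks. C8-O6 drops to a single bond. In the product, C8 is a methylene carbon between O6 and the ring, with the former H7 as its second hydrogen. B7 has three bonds, O6 has two, and no atom bears a formal charge. Each barrier stands above the reactant at its lowest located minimum; every barrier here is an electronic energy at B3LYP-D3(BJ)/def2-SVP; nothing was optimised in a solvent model: the gas-phase geometries are kept, and the energy in such a model is computed on them as they are. From the gas phase to a conductor-like polarizable continuum model of acetonitrile this step's barrier goes from 12.7 kcal/mol to 15.2 kcal/mol: the change of medium shifts the barrier by +2.5 kcal/mol. Looking at all 257 counted steps of this class, a median shift of +2.8 kcal/mol is found, and a span of +2.0 kcal/mol to +3.4 kcal/mol for eight of ten; this step is one of the counted; it lies within that span. As for a further step of this class, its barrier in the gas phase plus 2.8 kcal/mol stands for the one in the conductor-like model of acetonitrile; the margin on that is 0.8 kcal/mol, the span's greatest distance from the median; no error of a continuum model is in that margin, only the spread of the shift. On the present step 12.7 kcal/mol plus 2.8 kcal/mol comes out at 15.5 kcal/mol; computed in the conductor-like model of acetonitrile, the barrier is 15.2 kcal/mol; the gap, 0.3 kcal/mol, lies inside the margin; had nothing been added, 2.5 kcal/mol would lie between the two.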